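Both members share one skeleton, a six-membered ring that holds an oxygen, a nitrogen, two methylene carbons and a carbon-carbon double bond. The amino member is `C[C:9]1=[C:3](N)[NH:7][CH2:5][CH2:6]O1`, the methyl member `C[C:9]1=[C:3](C)[NH:7][CH2:5][CH2:6]O1`. In each, C9 carries a methyl group and the ring oxygen, and C3 is bonded to N7. The step is written `C[C:9]1=[C:3](N)[NH:7][CH2:5][CH2:6]O1>>C[C@:9]1(/[C:3](N)=[NH+:7]\[CH2-:5])O[CH2:6]1` for the amino member. C6-C9 forms, which closes a three-membered ring with the oxygen, and C6-C5 breaks, which leaves C5 as a methylene end with a formal negative charge beside a formally positive N7. The one change sits on C3. As drawn, C3 neither gains nor gives up a partner atom; it stands between C9, which receives the new bond, and N7, which bears the formal positive charge of the product.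

The forecaster reasoned that the path would be governed by the creation of separated charges. It reasoned that an amino group on C3 would spread the growing positive charge over two nitrogens, whereas a methyl group would give only weak support. The forecaster thought that the amino group would also stabilise the starting alkene, and that this would cancel part of the benefit. The negative end at C5 was expected to go untouched by the change. The forecaster concluded that the amino member would have the barrier that lies below the other's, by a limited margin.

On conventions, unless something else is named, an energy here is an electronic energy at ωB97M-V/def2-TZVP on geometries from B3LYP-D3(BJ)/def2-SVP in the gas phase, and a barrier is counted from the minimum at the reactant end of the path. As to which member: the blind forecast that the amino member would have the lower barrier holds: the barrier in electronic energy above the minimum at the reactant end of the path at ωB97M-V/def2-TZVP//B3LYP-D3(BJ)/def2-SVP in the gas phase for the amino member, 90.1 kcal/mol, is lower than that for the methyl member, 91.2 kcal/mol. The blind forecast of 5.0 kcal/mol for the gap by which the amino member would lie below the other, both barriers taken in electronic energy above the minimum at the reactant end of the path at ωB97M-V/def2-TZVP//B3LYP-D3(BJ)/def2-SVP in the gas phase, came out 3.9 kcal/mol too large. From one member to the other, the barrier in electronic energy above the minimum at the reactant end of the path at ωB97M-V/def2-TZVP//B3LYP-D3(BJ)/def2-SVP in the gas phase of the amino member lies 1.1 kcal/mol below that of the methyl member.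

The transition states come next, and by bond order is meant the Wiberg bond order in the IAO basis, by charge the IAO charge, at B3LYP-D3(BJ)/def2-SVP. The bonds at C6 are the ones to ask about in the amino member: at the transition state of the amino member, C6-C9 is less advanced than C6-C5. Along the path, the transition state is central in both members. Set side by side, the two members are about the same in the mean share of their change in bond order that the two forming and breaking bonds have made, the charge on C5, the charge on C6, the charge on C9 and the synchronicity, all at the transition state. At the end of the step, the reaction energy in electronic energy between the minima at the two ends of the path at ωB97M-V/def2-TZVP//B3LYP-D3(BJ)/def2-SVP in the gas phase for the methyl member, 59.7 kcal/mol, is higher than that for the amino member, 57.9 kcal/mol. On the geometries' own footing the amino member has a barrier of 85.0 kcal/mol in electronic energy above the minimum at the reactant end of the path at B3LYP-D3(BJ)/def2-SVP in the gas phase for the amino member. The methyl member has a barrier of 86.5 kcal/mol in electronic energy above the minimum at the reactant end of the path at B3LYP-D3(BJ)/def2-SVP in the gas phase for the methyl member.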